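Student: How high is the barrier for opening `O[C@H]1O[C@@H]2O[C@@H]21` to `O=CO/C=C\O`, and what does the saddle point look like?

On seeing the structures, the forecaster thought of a four-membered ring splitting into two pieces. Let me put the atoms in place before we go on with that reasoning. The labelled reaction is `O[C@H:6]1[O:8][C@@H:7]2O[C@@H:5]21>>O/[CH:6]=[CH:5]\O[CH:7]=[O:8]`. In the reactant, C6, O8, C7 and C5 make up a four-membered ring, and C7 and C5 are also bridged by a further oxygen, so a three-membered ring is fused onto it. C6 bears a hydroxyl group. In the product C7-C5 breaks and C6-O8 breaks. C5-C6 rises to a double bond, and C7-O8 rises to a double bond as well. The bridging oxygen remains bonded to C5 and C7 on both sides, so the product is one molecule.

Now the forecast, made from the structures alone. The forecaster reasoned that C7-C5 is shared by both small rings and would therefore give most readily. It expected that bond to be stretched well beyond a single-bond length at the transition state. The forecaster argued that the two oxygens on C7 would help this carbon let go of C5 and build its carbonyl with O8. The hydroxyl group on C6 and the oxygen on C5 were expected to support whatever character develops on those carbons. The forecaster thought that C6-O8 would be elongated to a smaller degree. The opening of both rings and the new carbonyl should, in the forecaster's view, place the product much below the reactant. The forecaster concluded that the transition state would be early, with both rings recognisable. For the barrier, the forecaster reasoned that the release from both rings should keep it below that of an ordinary four-membered ether ring splitting. It also reasoned that two single bonds lengthening at once should keep the value from being trivial.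

The RGD1 data set reports no path followed from this saddle point at a DFT level; it assigned the saddle point to this reaction with a trained classifier. The saddle point and the energies are the set's: electronic energies at B3LYP-D3/TZVP in the gas phase, each side as the set optimised it. Ours, at B3LYP-D3(BJ)/def2-SVP on the set's geometries, are the bond orders (Wiberg, IAO basis) and the IAO charges. The direction told here is the opposite of the one that the set lists, and the barrier at the set's level is counted from the set's own energies of the saddle point and of the side told here as the reactant.

Take the geometry of the four reacting atoms at the saddle point, beginning with the carbon-carbon bond. The optimised structure has C7-C5 measuring 1.59 Å at the transition state. On this distance, the forecast of 2.15 Å for C7-C5 is 0.56 Å longer than the calculated value. Turn next to the carbon-oxygen bond, where the calculation finds C6-O8 measuring 2.21 Å. The forecast of 1.75 Å for C6-O8 is 0.46 Å shorter than the calculated value.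

The bond orders describe the same picture. For the two breaking bonds, the bond order of C7-C5 at the transition state, 0.70, is larger than that of C6-O8, 0.27. Expressed as shares of the change between reactant and product, C7-C5 stands at 26% of its change in bond order at the transition state, and C6-O8 stands at 72% of its change in bond order. The two bonds that gain double-bond character show a bond order of 1.09 for C5-C6 and a bond order of 1.35 for C7-O8. Averaging over the breaking pair, the two breaking bonds have made 49% of their change in bond order on average. As to where the saddle point stands between the two sides, the blind forecast that the transition state would be early does not hold: the saddle point is central.

Now the energies that you asked about. The product side comes out with a reaction energy of -44.5 kcal/mol. For the back reaction there is a reverse barrier above the product that comes to 71.0 kcal/mol. For the ring opening itself the computed energies give a barrier above the reactant that comes to 26.5 kcal/mol. Regarding that height, the blind forecast of 30.0 kcal/mol for the barrier lies 3.5 kcal/mol over the calculated value.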